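`C/[CH:9]=[CH:7]\N.N/[N:3]=[CH:4]\O`

The bonds at stake are C9-C4, C7-N3, C7-C9 and C4-N3, and they stand in the reaction as drawn: `C/[CH:9]=[CH:7]\N.N/[N:3]=[CH:4]\O>>C[CH:9]1[CH:4](O)[N:3](N)[CH:7]1N`. In this step a carbon-carbon bond forms, a carbon-nitrogen bond forms, a carbon-carbon double bond becomes a single bond and a carbon-nitrogen double bond becomes a single bond; the steps of its class, steps that start from two molecules, taken from a public data set and computed anew, all share this pattern of bonds between the same elements. The class takes in which changing bonds share an atom and leaves out all else in a structure; in size the members go up to 10 non-hydrogen atoms. One molecule is an alkene with a chain of three carbons and an amino group, and C9 and C7 are the two ends of its double bond. C9 carries a methyl group and one hydrogen, and C7 carries the amino group and one hydrogen. The methyl and amino groups are drawn on the same side of that double bond. The other molecule has its double bond between N3 and C4. N3 carries an amino group, and C4 carries a hydroxyl group and one hydrogen. These two groups are also drawn on the same side of their double bond. C9-C4 forms between the carbon with the methyl group and the carbon with the hydroxyl group. C7-N3 forms between the carbon with the amino group and the nitrogen with the amino group. C7-C9 drops to a single bond, and C4-N3 drops to a single bond. At the saddle point C9, C4, N3 and C7 form a ring of four atoms. What is new in the product is a four-membered ring of three carbons and one nitrogen, with the methyl group on C9, the hydroxyl group on C4 and an amino group on each of N3 and C7. Both barriers are electronic energies in the gas phase, counted from the separated molecules, on geometries from B3LYP-D3(BJ)/def2-SVP. At B3LYP/def2-SVP this step's barrier is 53.1 kcal/mol, at B3LYP-D3(BJ)/def2-SVP 46.8 kcal/mol: a move by -6.3 kcal/mol. Among the 85 steps of its class computed alike the median move is -7.2 kcal/mol; between -8.4 kcal/mol and -5.9 kcal/mol lie eight of ten: this step lies inside that span. The barrier at B3LYP-D3(BJ)/def2-SVP of a next step computed alike is estimated by its barrier at B3LYP/def2-SVP with the class's median added, give or take 1.3 kcal/mol: the sum lay that near in eight of ten or more of the steps counted. If nothing is added, this step's barrier at B3LYP/def2-SVP is 6.3 kcal/mol off the one at B3LYP-D3(BJ)/def2-SVP; adding the median gives 45.9 kcal/mol and leaves 0.9 kcal/mol: within the allowance. This step belongs to the 85 steps counted.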